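Question: follow the ring-forming addition of `O=[N+]([O-])c1cccc([C:2]#[N+:9][O-:1])c1` to `COC(=O)[C:5]#[C:3]C(F)(F)F` along its computed path, and say where the transition state lies, what its barrier is, and what the two new bonds look like there.

Two bonds have to be made: C2-C5 forms and O1-C3 forms. No bond is broken outright. The whole change is written as `O=[N+]([O-])c1cccc([C:2]#[N+:9][O-:1])c1.COC(=O)[C:5]#[C:3]C(F)(F)F>>COC(=O)[c:5]1[c:2](-c2cccc([N+](=O)[O-])c2)[n:9][o:1][c:3]1C(F)(F)F`. In the drawn structures the triple bond C2-N9 of the nitrile oxide drops to a double bond of the ring, and the triple bond C5-C3 of the alkyne becomes a ring bond of the product `COC(=O)[c:5]1[c:2](-c2cccc([N+](=O)[O-])c2)[n:9][o:1][c:3]1C(F)(F)F`. C2 carries the nitrophenyl group. C5 carries the methyl ester group, and C3 carries the trifluoromethyl group. O1 is the terminal oxygen with the formal negative charge, and N9 lies between it and C2. Joining C2 to C5 and O1 to C3 therefore closes a ring of five atoms, made of O1, N9, C2, C5 and C3, and the reacting atoms form a ring of five atoms at the transition state as well.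

Three things are open. Does the path contain an intermediate? Where on it is the transition state, and how high? Which of the two new bonds has come further there?

Two conventions are needed for the answer. On energies, unless something else is named, an energy here is an electronic energy at B3LYP-D3(BJ)/def2-SVP in the gas phase, and a barrier is counted from the complex of the two partners. On bonding, by bond order is meant the Wiberg bond order in the IAO basis, by charge the IAO charge.

On the matter of an intermediate, the path runs in one stage.

Now the walk from the reactant end. The things to look at are the two gaps that have to close, from C2 to C5 and from O1 to C3. In the calculation, 2% into the stretch of the path in which the bonds change, the electronic energy at B3LYP-D3(BJ)/def2-SVP in the gas phase stands at 9.0 kcal/mol above the complex of the two partners; C2-C5 is 2.62 Å long (bond order 0.05), O1-C3 is 2.43 Å long (0.08).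

Next comes the top of the profile. As for its place, the transition state lies at 29% of the stretch of the path in which the bonds change, and judged by how far the bond changes have come, the transition state is early. The two gaps are again what to look at: 29% into the stretch of the path in which the bonds change, the electronic energy at B3LYP-D3(BJ)/def2-SVP in the gas phase stands at 13.3 kcal/mol above the complex of the two partners; C2-C5 is 2.30 Å long (bond order 0.23), O1-C3 is 2.18 Å long (0.23). On the comparison of the two new bonds, O1-C3 and C2-C5 are about equally far along at the transition state. The height of this saddle point is a 13.3 kcal/mol barrier in electronic energy above the complex of the two partners at B3LYP-D3(BJ)/def2-SVP in the gas phase. A single-point energy on the same geometry yields a 14.2 kcal/mol barrier in electronic energy above the complex of the two partners at ωB97M-V/def2-TZVP//B3LYP-D3(BJ)/def2-SVP in the gas phase.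

Beyond the top, each new bond has a midpoint of its own. For the carbon-carbon bond, C2-C5 reaches half of its change at 55% of the stretch of the path in which the bonds change. For the oxygen-carbon bond, O1-C3 reaches half of its change at 58% of that stretch.

What remains is the product side of the path, where the ring atoms can be inspected once more. The computed path shows that 74% into the stretch of the path in which the bonds change, the electronic energy at B3LYP-D3(BJ)/def2-SVP in the gas phase stands at 18.6 kcal/mol below the complex of the two partners; C2-C5 is 1.75 Å long (bond order 0.88), O1-C3 is 1.74 Å long (0.78).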